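Ethyl member: `CC[CH2:6][C@@H:5](C=O)[O:4][C:1](SC)=[S:7]>>CC/[CH:6]=[CH:5]\C=O.CS[C:1](=[O:4])[SH:7]`

2-furyl member: `CS[C:1](=[S:7])[O:4][C@H:5](C=O)[CH2:6]c1ccco1>>CS[C:1]([SH:7])=[O:4].O=C/[CH:5]=[CH:6]\c1ccco1`

The pair shown is made of two reactions of a single class: each time, from left to right as drawn, a Chugaev elimination.

The two reactions differ in a single group on C6: an ethyl group in the ethyl member, a 2-furyl group in the 2-furyl member. On the left-hand side of each stands one molecule, in which C6 carries H6 and is bonded to C5. C5 bears an aldehyde group and O4, and O4 is bonded to C1, which bears the thione sulfur S7 and a methylthio group. On the right-hand side stand two molecules. One is an unsaturated aldehyde with C6 and C5 joined by a double bond. The other is a small molecule in which C1 bears O4 as a carbonyl oxygen, the methylthio group, and S7 as a thiol sulfur carrying the former H6. The bond changes are the same in both members. H6-S7 forms as a new bond. C6-C5 rises to a double bond, and O4-C1 rises to a double bond, while C1-S7 drops to a single bond. H6-C6 and C5-O4 are lost. The changed group sits directly on C6, an atom whose bonds change: on the left-hand side it shares that carbon with H6, and on the right-hand side it stands on one end of the new double bond of the unsaturated aldehyde.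

Lower means more negative or less positive, and a lower member is named only where the two differ by more than 1.0 kcal/mol; the structures of reactants and products were optimised once, in the gas phase, and both media use them; neither the kind of energy nor the level changes: each number is an electronic reaction energy at B3LYP-D3(BJ)/def2-SVP; a reaction energy is, for both members, the difference between the separate, relaxed molecules of the two sides, left-hand side subtracted from right-hand side.

In the gas phase, 10.7 kcal/mol is computed as the reaction energy of the ethyl member, 5.8 kcal/mol as that of the 2-furyl member, so that the 2-furyl member lies 4.9 kcal/mol lower.

In a conductor-like polarizable continuum model of toluene the ethyl member shows a reaction energy of 9.8 kcal/mol, the 2-furyl member one of 5.1 kcal/mol; the two differ by 4.7 kcal/mol, with the 2-furyl member the lower.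

Run the 2-furyl member's reaction forwards and the ethyl member's backwards, on paper: the energy of that exchange is the 2-furyl member's reaction energy less the ethyl member's.

Putting the conductor-like model of toluene in place of the gas phase shifts the ethyl member's reaction energy by -0.9 kcal/mol and the 2-furyl member's by -0.7 kcal/mol; the difference reads -4.9 kcal/mol in the gas phase and -4.7 kcal/mol in the conductor-like model of toluene and so changes by 0.2 kcal/mol.

Within the class (124 counted pairs from 141 reactions), one reaction energy shifts by 0.8 kcal/mol and a pair's difference by 0.3 kcal/mol (median sizes); in eight pairs out of ten the difference changes by 0.6 kcal/mol at most; a lower member is named in the gas phase in 96 pairs; in the conductor-like model of toluene that member stays lower in 90, gives way in none, and the call is too close in 6; this pair was itself counted for the class.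

Looking ahead to the next pair of this class, take the difference in the conductor-like model of toluene to be its value in the gas phase: within 0.6 kcal/mol of that value eight times out of ten; the ranking is kept in 90 of 96 ranked pairs; one reaction energy alone shifts by 0.8 kcal/mol in the median, at least double the 0.3 kcal/mol of a difference; the counts compare one setting with the other and give no verdict on the continuum model.

The rule, applied to this pair, misses by 0.2 kcal/mol, within the 0.6 kcal/mol allowed; the ranking is the same both times: the 2-furyl member lies lower in the gas phase and in the conductor-like model of toluene.

How often such an estimate holds was counted on some computed cases of the class; for further cases it may hold less often.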